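`[CH:6]1([c:8]2nccnc2OC2CN(c3nc4ccccc4cc3)C2)[CH2:7][CH2:5][N:9]([C:2](=O)[O:1]C)[CH2:4][CH2:3]1`

Look at the rings first: a piperidine, a pyrazine, an azetidine and a quinoline, joined end to end. The piperidine holds a methyl carbamate on N9 through C2, and its C6 is bonded to C8 of the pyrazine. The pyrazine carbon beside C8 carries an ether oxygen that leads to the azetidine, and the azetidine nitrogen is bonded to the quinoline. Here is the drawing: `[CH:6]1([c:8]2nccnc2OC2CN(c3nc4ccccc4cc3)C2)[CH2:7][CH2:5][N:9]([C:2](=O)[O:1]C)[CH2:4][CH2:3]1`

What moves? What happens here is a piperidine ring passing out of its chair. Read the ring round on the drawing: C4-C3-C6-C7-C5-N9, with N9 bonded back to C4. Both energies and geometries come from a neural network potential named OrbMol v2. C8 on C6 is axial in the starting chair.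

The forecaster began from cyclohexane and asked what the substituents changed. It judged that N9, with its electron pair shared into the carbonyl at C2, was almost flat, and that a flattened ring atom had less torsion to pass through, which pointed to a crest somewhat lower than in the carbocycle. It then saw the heteroaryl group on C6 pressing against the axial hydrogens on C4 and C5, which left the starting chair already strained. Much of that strain, it reasoned, eased as C6 puckered away and the aryl group moved towards a pseudo-equatorial place in the twist-boat, and this pulled down both the barrier and the end-minus-start energy. The ether oxygen and its azetidine-quinoline arm, it decided, mostly rotated along, while the carbamate stayed planar throughout. It therefore settled on a moderate barrier and a twist-boat not far above the axial chair.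

What did the calculation find? A chair stands at the start and a twist-boat at the end. The scale is gas-phase electronic energy, from the first minimum. The route from the chair crosses a saddle point 5.6 kcal/mol above the start. The path started from a single starting conformer. The guess of 8.0 kcal/mol for the barrier came out 2.4 kcal/mol too high. The end lies 2.8 kcal/mol above the start. The guess of 3.0 kcal/mol for end minus start proved 0.2 kcal/mol too high. The twist-boat then faces a return barrier of 2.8 kcal/mol.

And what does the carbamate nitrogen do along the way? The angle sum at N9 is about 355° in the chair, 360° at the top of the barrier and about 355° in the twist-boat. At the top of the barrier the departure from flat about C2-N9 comes to about 0°. The potential aims to copy ωB97M-V/def2-TZVPD. Whether this chair is the lower of the two was not computed. The inverted chair lies beyond this step and was not calculated.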